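`C[CH:2]([CH:5]=[CH2:9])[CH:7](NN)[CH3:8]`

A ring of six atoms at the saddle point, made up of C9, C5, C2, C7, C8 and H8, holds every bond change of the step `C[CH:2]([CH:5]=[CH2:9])[CH:7](NN)[CH3:8]>>C/[CH:2]=[CH:5]\[CH3:9].NN[CH:7]=[CH2:8]`. A carbon-hydrogen bond forms, a carbon-carbon bond breaks, a carbon-hydrogen bond breaks, two carbon-carbon single bonds become double bonds and a carbon-carbon double bond becomes a single bond: this pattern the step shares with the other members of its class, steps that start from one molecule, all from two public data sets, all recomputed at one level. Membership goes by the changing bonds and by which of them share an atom, not by what else the molecule bears; the largest member has 10 non-hydrogen atoms. The reactant is an open chain of five carbons with a hydrazine group on it. C9 is a terminal methylene carbon, doubly bonded to C5, and C5 bears one hydrogen and is joined to C2. C2 bears a methyl group and one hydrogen and is joined to C7. C7 bears the hydrazine group, through one of its nitrogens, and one hydrogen, and is joined to C8, a methyl carbon that carries H8 among its three hydrogens. The C2-C7 bond breaks, which divides the molecule into two fragments. On the side of C7, the C8-H8 bond breaks and C7-C8 rises to a double bond, giving ethenylhydrazine, in which C8 is a methylene end. On the side of C2, the C9-H8 bond forms, C9-C5 drops to a single bond and C5-C2 rises to a double bond, giving a four-carbon alkene in which C9 is now a methyl group, drawn cis to the methyl group on C2 across the new double bond. In this class one molecule passes through the saddle point; its barriers here are measured from the minimum at the reactant end of the path, at B3LYP-D3(BJ)/def2-SVP, on that level's own geometries and harmonic frequencies, the gas ideal at 1 atm, 298.15 K. The Gibbs free energy of activation is the electronic barrier plus the changes in zero-point energy and thermal enthalpy, plus the entropy term, which is minus the temperature times the change in entropy. This step's barrier is 46.0 kcal/mol in electronic energy and 40.8 kcal/mol in free energy: a correction of -5.2 kcal/mol. One molecule keeps its translation and nearly all its rotation: the entropy term alone comes to -0.2 kcal/mol. -3.9 kcal/mol is the median correction over 41 of the class's steps, and -5.4 kcal/mol to -2.7 kcal/mol holds four in five of them; the step told here lies inside that range. An estimate for a further step of the class: its electronic barrier with 3.9 kcal/mol taken off, give or take 1.5 kcal/mol; at least four counted steps in five bear that out. Here: 42.1 kcal/mol with the median correction, 40.8 kcal/mol by the calculation: 1.3 kcal/mol apart, inside the margin. This step's electronic barrier is better taken from ωB97M-V/def2-TZVP, which on the same geometries gives 56.1 kcal/mol.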